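`C[C:6](N)(/[N:1]=[N:3]/N)[CH:8](C)[CH3:9]`

As drawn, C6 carries a methyl group, an amino group and the azo nitrogen N1, and next to it sits C8, which bears a hydrogen, a methyl group and the methyl carbon C9. The far azo nitrogen N3 has an amino group of its own, and H9 is one of the hydrogens on C9. The step as drawn is `C[C:6](N)(/[N:1]=[N:3]/N)[CH:8](C)[CH3:9]>>C/[C:6](N)=[N:1]/[NH:3]N.C[CH:8]=[CH2:9]`.

Reading the two sides against each other, C9-H9 breaks, N3-H9 forms and C6-C8 breaks. C8-C9 rises to a double bond, C6-N1 rises to a double bond and N1-N3 drops to a single bond. The reacting atoms form a ring of six atoms at the transition state.

The forecaster reasoned that the amino group on C6 would stabilise the developing carbon-nitrogen double bond as C6-C8 stretched. It thought N3 would be a good basic acceptor for the migrating hydrogen. The forecaster concluded that both effects would push the barrier below that of an unactivated hydrocarbon retro-ene, and that breaking a carbon-carbon bond along with a carbon-hydrogen bond would still cost a lot. The forecaster expected the payoff on the C6 side to let C6-C8 lengthen first, and expected H9 to move from C9 to N3 only then. That lag should make the path look like two stages passing through one transition state. That transition state should stand roughly midway with C6-C8 largely broken and H9 still closer to C9 than to N3.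

Now to the path itself. For all that comes next, barriers are counted from the minimum at the reactant end of the path; unless something else is named they are given in electronic energy, in the gas phase, at B3LYP-D3(BJ)/def2-SVP. By bond order is meant the Wiberg bond order in the IAO basis, by charge the IAO charge.

For C6-C8 and the two bonds to H9, the calculation finds that at 25% of the stretch of the path in which the bonds change the electronic energy at B3LYP-D3(BJ)/def2-SVP in the gas phase is 33.0 kcal/mol above the minimum at the reactant end of the path, with N3-H9 at 1.99 Å (bond order 0.05), C9-H9 at 1.10 Å (0.90), C6-C8 at 2.06 Å (0.66).

How high is the barrier? The computed path has a 52.0 kcal/mol barrier in electronic energy above the minimum at the reactant end of the path at B3LYP-D3(BJ)/def2-SVP in the gas phase. Beside it stands a 62.5 kcal/mol barrier in electronic energy above the minimum at the reactant end of the path at ωB97M-V/def2-TZVP//B3LYP-D3(BJ)/def2-SVP in the gas phase. On the height of the pass, the blind forecast of 37.0 kcal/mol for the barrier in electronic energy above the minimum at the reactant end of the path at B3LYP-D3(BJ)/def2-SVP in the gas phase lies 15.0 kcal/mol under the calculated value.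

Where does the transition state lie? The transition state lies at 69% of the stretch of the path in which the bonds change. The blind forecast that the transition state would be central holds: judged by how far the bond changes have come, the transition state is central.

Do C6-C8 and N3-H9 change together or one after the other? Along the path N3-H9 lags behind C6-C8. Counted along the stretch, C6-C8 reaches half of its change at 44% of the stretch of the path in which the bonds change, and C9-H9 reaches half of its change at 70% of that stretch. On the receiving side, N3-H9 reaches half of its change at 71% of that stretch. The blind forecast that C6-C8 would change before C9-H9 along the path holds: along the path C9-H9 lags behind C6-C8. As to the shape of the path, the forecast that the path would run in two stages does not hold: the path has a single stage.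

Now C6-C8, C9-H9 and N3-H9 once more: at 100% of the stretch of the path in which the bonds change the electronic energy at B3LYP-D3(BJ)/def2-SVP in the gas phase is 35.6 kcal/mol above the minimum at the reactant end of the path, with N3-H9 at 1.04 Å (bond order 0.84), C9-H9 at 1.90 Å (0.06), C6-C8 at 2.79 Å (0.03).

The point at 100% of that stretch is not the path's end: its energy stands 8.7 kcal/mol above the minimum at the product end of the path. Overall the step shows a reaction energy in electronic energy between the minima at the two ends of the path at B3LYP-D3(BJ)/def2-SVP in the gas phase that comes to 26.9 kcal/mol.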